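Student: Which bonds have to be made and broken in this step, and how high is its barrier?

Tutor: The bonds to make and break can be read straight from the labelled reaction, `N[C:3](=[O:4])[C:1](N)(N)[CH:5]=O>>N[C:3]([O:4][CH:5]=O)=[C:1](N)N`: C5-O4 forms and C1-C5 breaks, C1-C3 rises to a double bond, and C3-O4 drops to a single bond. What is called its class here: steps of two public data sets, computed anew, whose bonds form, break and change in order between the same elements and in the same pattern as this one's.

Let us read the reactant from its centre. C1 is a saturated carbon with four single bonds: two go to amino groups, one goes to C3 and one goes to C5. It carries no hydrogen. C3 is the carbon of a primary amide, so it bears an amino group and is double-bonded to O4, the amide oxygen. C5 is the carbon of a formyl group, and it bears one hydrogen and a doubly bonded oxygen of its own. That second oxygen takes part in none of the four bond changes, and neither do the three amino groups. The reactant therefore holds an amide and an aldehyde on one carbon, C1. Following the chain from O4 through C3 and C1 to C5, we count three bonds as drawn.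

In this step the formyl group leaves C1 and ends on O4, so it passes from a carbon to an oxygen. At the saddle point the reacting atoms C1, C3, O4 and C5 form a ring of four atoms. New in the product are a carbon-carbon double bond between C1 and C3 and a formate ester link through O4: C1 now bears two amino groups and the double bond, C3 bears an amino group, the double bond and O4, and O4 joins C3 to C5.

Counted from the minimum at the reactant end of the path: electronic energies, gas phase, geometries from B3LYP-D3(BJ)/def2-SVP throughout. 56.1 kcal/mol at B3LYP/def2-SVP, 56.6 kcal/mol at B3LYP-D3(BJ)/def2-SVP: this step's barrier moves by +0.5 kcal/mol between the two. Among the 241 steps of its class computed alike the median move is +0.3 kcal/mol; between -0.4 kcal/mol and +0.7 kcal/mol lie eight of ten: this step lies inside that span. Between B3LYP/def2-SVP and B3LYP-D3(BJ)/def2-SVP the class's median move is small, +0.3 kcal/mol: on a next step of this class computed alike it is the allowance that counts: 0.7 kcal/mol around the barrier at B3LYP/def2-SVP with the median added, as in eight of ten or more of these steps. On this step itself 56.1 kcal/mol with the median added gives 56.4 kcal/mol, 0.2 kcal/mol from the 56.6 kcal/mol at B3LYP-D3(BJ)/def2-SVP: within that allowance; taken as it is, the barrier at B3LYP/def2-SVP misses that at B3LYP-D3(BJ)/def2-SVP by 0.5 kcal/mol; this step is itself among the 241 steps counted.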